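Two neighbouring carbons carry the substituents in `FC(F)(F)[C@H:8]([C@H:9](c1ccccc1)[CH:1]=[CH2:5])[CH:2]=[CH2:6]>>FC(F)(F)/[CH:8]=[CH:2]/[CH2:6][CH2:5]/[CH:1]=[CH:9]/c1ccccc1`: C9 bears a phenyl group and C8 a trifluoromethyl group. Each of these carbons also bears a vinyl group, made up of C1 and C5 on C9 and of C2 and C6 on C8. As drawn, C5-C6 forms and C9-C8 breaks. C1-C9 rises to a double bond, and C8-C2 rises to a double bond. C5-C1 drops to a single bond, and C2-C6 drops to a single bond. In the product, C8 and C9 are both alkene carbons, and the two trans double bonds are linked through C6 and C5. As drawn, from left to right, this step is a Cope rearrangement. The reacting atoms form a ring of six atoms, and at the saddle point they lie roughly as in the boat form of cyclohexane.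

The forecaster reasoned that the phenyl group on C9 should stabilize partial radical character at that carbon. It assumed that the trifluoromethyl group would have a weak effect on the electronic stabilization of the saddle point. The boat shape was expected to carry an energy penalty. The forecaster concluded that the barrier would be set by the gain from the phenyl group and the boat penalty. The step should run downhill because two terminal alkenes would give way to two trans internal alkenes. One new double bond should bring a further gain through conjugation with the phenyl ring. The forecaster judged the trifluoromethyl group on an alkene carbon to be roughly neutral.

The same saddle point can be quoted as several barriers, each correct for its own kind of energy and its own zero. For the calculated energies, the level is ωB97M-V/def2-TZVP//B3LYP-D3(BJ)/def2-SVP in the gas phase, the energies are given in electronic energy and a barrier is counted from the reactant at its lowest located minimum, unless something else is named. The saddle point stands at a barrier of 43.8 kcal/mol above the reactant at its lowest located minimum, in electronic energy at ωB97M-V/def2-TZVP//B3LYP-D3(BJ)/def2-SVP in the gas phase. As to the height of the climb, the blind forecast of 35.0 kcal/mol for the barrier in electronic energy above the reactant at its lowest located minimum at ωB97M-V/def2-TZVP//B3LYP-D3(BJ)/def2-SVP in the gas phase proved 8.8 kcal/mol too low.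

The ladder of energy kinds starts from this bare value. Next comes a barrier of 42.2 kcal/mol above the reactant at its lowest located minimum, in electronic energy with zero-point energy at ωB97M-V/def2-TZVP//B3LYP-D3(BJ)/def2-SVP in the gas phase. Behind it stands a barrier of 41.8 kcal/mol above the reactant at its lowest located minimum, in enthalpy at ωB97M-V/def2-TZVP//B3LYP-D3(BJ)/def2-SVP in the gas phase. The calculation then has a barrier of 43.0 kcal/mol above the reactant at its lowest located minimum, in free energy (harmonic, 1 atm) at ωB97M-V/def2-TZVP//B3LYP-D3(BJ)/def2-SVP in the gas phase. The treatment of the low modes gives a barrier of 42.7 kcal/mol above the reactant at its lowest located minimum, in free energy (low modes after Grimme, 1 atm) at ωB97M-V/def2-TZVP//B3LYP-D3(BJ)/def2-SVP in the gas phase.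

A standard state names the pressure or concentration at which a species is counted, and for a dissolved species it is a concentration. The concentration scale gives a barrier of 43.0 kcal/mol above the reactant at its lowest located minimum, in free energy (harmonic, 1 M) at ωB97M-V/def2-TZVP//B3LYP-D3(BJ)/def2-SVP in the gas phase. With the low modes treated as before, it gives a barrier of 42.7 kcal/mol above the reactant at its lowest located minimum, in free energy (low modes after Grimme, 1 M) at ωB97M-V/def2-TZVP//B3LYP-D3(BJ)/def2-SVP in the gas phase.

The path itself begins at a minimum of its own, a second starting point for the count. Back in electronic energy, the climb from there comes to a barrier of 41.9 kcal/mol above the minimum at the reactant end of the path, in electronic energy at ωB97M-V/def2-TZVP//B3LYP-D3(BJ)/def2-SVP in the gas phase.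

What remains is where the step leads. The path shows a reaction energy of -6.4 kcal/mol between the minima at the two ends of the path, in electronic energy at ωB97M-V/def2-TZVP//B3LYP-D3(BJ)/def2-SVP in the gas phase. The same minima have a reaction energy of -8.1 kcal/mol between the minima at the two ends of the path, in electronic energy at B3LYP-D3(BJ)/def2-SVP in the gas phase. The step has a reaction energy of -4.5 kcal/mol between the reactant and the product, each at its lowest located minimum, in electronic energy at ωB97M-V/def2-TZVP//B3LYP-D3(BJ)/def2-SVP in the gas phase. The blind forecast of -13.0 kcal/mol for the reaction energy in electronic energy between the reactant and the product, each at its lowest located minimum at ωB97M-V/def2-TZVP//B3LYP-D3(BJ)/def2-SVP in the gas phase proved 8.5 kcal/mol too low.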